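The bonds to be made and broken can be read from the labels of the step as drawn, `FC(F)(F)c1cccc([CH2:6][OH:1])c1.C/[CH:4]=[N:9]/C>>FC(F)(F)c1cccc([CH:6]=[O:1])c1.C[CH2:4][NH:9]C`. On the left, C6 carries the oxygen O1 and the hydrogen H6, and O1 carries H1; C6 is attached to a benzene ring that also bears a trifluoromethyl group. In the partner, C4 and N9 are joined by a double bond, and each of the two carries a methyl group. H6-C6 and O1-H1 break. H6-C4 and H1-N9 form. C6-O1 rises to a double bond, and C4-N9 drops to a single bond. Both hydrogens change partner: H6 passes from carbon to carbon, H1 from oxygen to nitrogen.

The step drawn here, read from left to right, is an uncatalysed transfer of two hydrogens from an alcohol to an imine.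

A single saddle point connects the two sides, and its energy is what gets quoted as "the barrier". That phrase leaves questions open. How high does the saddle point stand above the separated alcohol and imine? What becomes of that figure when the energy is evaluated anew on unchanged structures? How do the minima at the two ends of the path compare?

For the discussion of this case, the level is ωB97M-V/def2-TZVP//B3LYP-D3(BJ)/def2-SVP in the gas phase and the energies are given in electronic energy, unless something else is named; a barrier is counted from the separated molecules. In that convention the calculation finds a barrier in electronic energy above the separated molecules at ωB97M-V/def2-TZVP//B3LYP-D3(BJ)/def2-SVP in the gas phase that comes to 26.3 kcal/mol.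

This figure is one entry among five for the same saddle point, and the five belong side by side. Keeping the structures of the saddle point and of the minima on both sides as B3LYP-D3(BJ)/def2-SVP gave them, the barrier in electronic energy above the separated molecules in the gas phase is 15.9 kcal/mol at B3LYP-D3(BJ)/def2-SVP, 18.7 kcal/mol at PBE0-D3(BJ)/def2-TZVP, 20.1 kcal/mol at ωB97X-D/def2-SVP, 24.2 kcal/mol at ωB97X-D/def2-TZVP and 26.3 kcal/mol at ωB97M-V/def2-TZVP.

What separates each entry from the value at the geometry's own level? The comparison runs entry by entry. Set against B3LYP-D3(BJ)/def2-SVP, PBE0-D3(BJ)/def2-TZVP//B3LYP-D3(BJ)/def2-SVP raises the barrier, counted from the separated molecules, by 2.8 kcal/mol, both in electronic energy in the gas phase. Next, set against B3LYP-D3(BJ)/def2-SVP, ωB97X-D/def2-SVP//B3LYP-D3(BJ)/def2-SVP raises the barrier, counted from the separated molecules, by 4.2 kcal/mol, both in electronic energy in the gas phase. Then, set against B3LYP-D3(BJ)/def2-SVP, ωB97X-D/def2-TZVP//B3LYP-D3(BJ)/def2-SVP raises the barrier, counted from the separated molecules, by 8.3 kcal/mol, both in electronic energy in the gas phase.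

That leaves the other end of the path. The step leads to `O=Cc1cccc(C(F)(F)F)c1` and `CCNC`. The step has a reaction energy in electronic energy between the minima at the two ends of the path at B3LYP-D3(BJ)/def2-SVP in the gas phase that comes to 1.6 kcal/mol. It also has a reaction energy in electronic energy between the minima at the two ends of the path at ωB97M-V/def2-TZVP//B3LYP-D3(BJ)/def2-SVP in the gas phase that comes to 1.2 kcal/mol.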